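I start with what is drawn. The reactant is `C[O:7][CH2:4][CH:2](C)C`. C4 is a methylene carbon. It carries O7, which in turn carries a methyl group. It also carries H4 and one further hydrogen. Its other neighbour is C2, a carbon with two methyl groups and one hydrogen of its own.

Now the products. One is `C[O+:7]=[CH-:4]`, the other is `C[CH2:2]C`. I read off the changes. C4-C2 breaks. C4-H4 breaks. C2-H4 forms. In the drawing, O7-C4 rises to a double bond, with a formal plus on O7 and a formal minus on C4. The reacting atoms C4, C2 and H4 make a ring of three atoms at the transition state. H4 hops between two carbons that are letting go of each other.

What would one expect from the structures alone? The forecaster reasoned that the step read backwards is a carbene inserting into a bond between carbon and hydrogen in propane. The forecaster thought that such an insertion should need only a small push. It reasoned that the forward barrier should therefore sit near the full cost of making the fragments. The forecaster argued that the lone pair on O7 would ease that cost, but that two bonds lost against one won should still leave the products high. On these grounds the transition state was expected to be late, looking like the separated pair. The forecaster pictured the carbon-carbon bond loosening first, and it expected the hydrogen to cross afterwards. The path would then fall into two stages through a single transition state.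

I need conventions before any number. For the energies, energies are given in electronic energy at B3LYP-D3(BJ)/def2-SVP in the gas phase, unless something else is named, and a barrier is counted from the minimum at the reactant end of the path. For the bonds, bond orders are Wiberg bond orders in the IAO basis.

I walk the path from the reactant end. Where is the top, and where does H4 stand there? The calculation gives this answer: at 37% of the stretch of the path in which the bonds change the electronic energy at B3LYP-D3(BJ)/def2-SVP in the gas phase is 81.2 kcal/mol above the minimum at the reactant end of the path, with C2-H4 at 1.41 Å (bond order 0.32), C4-H4 at 1.22 Å (0.62), C4-C2 at 2.33 Å (0.51). As the height of the step the calculation gives a barrier of 81.2 kcal/mol in electronic energy above the minimum at the reactant end of the path at B3LYP-D3(BJ)/def2-SVP in the gas phase. With the second functional on the same geometry it gives a barrier of 86.2 kcal/mol in electronic energy above the minimum at the reactant end of the path at ωB97M-V/def2-TZVP//B3LYP-D3(BJ)/def2-SVP in the gas phase. On the height, the blind forecast of 78.0 kcal/mol for the barrier in electronic energy above the minimum at the reactant end of the path at B3LYP-D3(BJ)/def2-SVP in the gas phase came out 3.2 kcal/mol too low.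

Now the position of that top. By the calculation, the blind forecast that the transition state would be late does not hold: judged by how far the bond changes have come, the transition state is early.

Next I look at the product end of the stretch. What I want to see there is the distance between the two carbons and where H4 has settled. The calculation finds that at 98% of the stretch of the path in which the bonds change the electronic energy at B3LYP-D3(BJ)/def2-SVP in the gas phase is 70.6 kcal/mol above the minimum at the reactant end of the path, with C2-H4 at 1.11 Å (bond order 0.88), C4-H4 at 1.97 Å (0.07), C4-C2 at 2.90 Å (0.06).

Two questions remain. One is the sequence of the carbon-carbon cleavage and the hydrogen transfer. On that sequence, the blind forecast that C4-C2 would change before C2-H4 along the path has the numbers leaning in its favour: the bond orders at the transition state put C4-C2 ahead, though the lead is not large enough on every measure for a firm call. The other is the shape of the path as a whole. On that shape, the forecast that the path would run in two stages does not hold: along the path the bonds change in one stage.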